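Take the step as drawn, `Fc1ccc([C:4]#[N+:7][CH2-:2])cc1.C/[CH:5]=[CH:6]\C(F)(F)F>>C[C@H:5]1[CH2:2][N:7]=[C:4](c2ccc(F)cc2)[C@H:6]1C(F)(F)F`, and ask what sits on the reacting atoms. C2 is a bare methylene end bonded to N7, and N7 is bonded to C4, which carries the fluorophenyl ring. C5 carries the methyl group and C6 the trifluoromethyl group, drawn cis across the C6-C5 double bond. The bonds that must form are C4-C6 and C2-C5, and C6-C5 drops to a single bond while C4-N7 drops from a triple to a double bond. The product is a five-membered ring holding a carbon-nitrogen double bond.

The step drawn here, read from left to right, is a 1,3-dipolar cycloaddition of a nitrile ylide to an alkene.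

What could be foreseen from the structures alone? The forecaster pictured C2 as the most electron-rich site of the dipole, probably mistakenly, since the nucleophilic end of such a nitrile ylide is usually the nitrile carbon, C4. It reasoned that the trifluoromethyl group would pull electron density out of the double bond. On that picture of the dipole, it expected C5 to be the natural partner for C2 and C4 to land on C6. The forecaster thought this matching of ends would lower the barrier. It expected the cis groups and the aryl group to add some cost. The barrier should still stay low on balance. For the energy of the whole step, the forecaster argued that losing the charge separation of the ylide would pay heavily. It reasoned that two new carbon-carbon single bonds would outweigh the two lost pi bonds. The cis groups on the ring should take back a small amount, and the step should still run strongly downhill.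

Which energy, then, and counted from where? The setting, unless another is named: electronic energy, ωB97M-V/def2-TZVP//B3LYP-D3(BJ)/def2-SVP, the gas phase, with a barrier measured from the separated molecules. For the climb itself the calculation finds a 3.4 kcal/mol barrier at ωB97M-V/def2-TZVP//B3LYP-D3(BJ)/def2-SVP in the gas phase, in electronic energy, above the separated molecules. The blind forecast of 8.0 kcal/mol for the barrier in electronic energy above the separated molecules at ωB97M-V/def2-TZVP//B3LYP-D3(BJ)/def2-SVP in the gas phase proved 4.6 kcal/mol too high.

Is bare electronic energy enough? With zero-point energy the count stands at a 4.7 kcal/mol barrier at ωB97M-V/def2-TZVP//B3LYP-D3(BJ)/def2-SVP in the gas phase, in electronic energy with zero-point energy, above the separated molecules. Enthalpy comes next, with a 4.2 kcal/mol barrier at ωB97M-V/def2-TZVP//B3LYP-D3(BJ)/def2-SVP in the gas phase, in enthalpy, above the separated molecules. Free energy brings an 18.2 kcal/mol barrier at ωB97M-V/def2-TZVP//B3LYP-D3(BJ)/def2-SVP in the gas phase, in free energy (harmonic, 1 atm), above the separated molecules. Do the low modes need separate treatment? Handled after Grimme, they yield a 19.0 kcal/mol barrier at ωB97M-V/def2-TZVP//B3LYP-D3(BJ)/def2-SVP in the gas phase, in free energy (low modes after Grimme, 1 atm), above the separated molecules.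

A standard state says at which pressure or concentration each molecule is counted, and a dissolved species is by convention counted at a fixed molar concentration. On that footing the count reaches a 17.1 kcal/mol barrier at ωB97M-V/def2-TZVP//B3LYP-D3(BJ)/def2-SVP in the gas phase, in free energy (low modes after Grimme, 1 M), above the separated molecules. The harmonic treatment on the same footing has a 16.3 kcal/mol barrier at ωB97M-V/def2-TZVP//B3LYP-D3(BJ)/def2-SVP in the gas phase, in free energy (harmonic, 1 M), above the separated molecules.

Must the count start from the separated molecules? The two partners also form a complex. Counted from it, the climb comes to a 7.2 kcal/mol barrier at ωB97M-V/def2-TZVP//B3LYP-D3(BJ)/def2-SVP in the gas phase, in electronic energy, above the complex of the two partners. The same complex, taken as the zero for free energy, gives a 9.7 kcal/mol barrier at ωB97M-V/def2-TZVP//B3LYP-D3(BJ)/def2-SVP in the gas phase, in free energy (low modes after Grimme, 1 M), above the complex of the two partners.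

How far apart do the two zeros lie? Counted from the complex of the two partners the barrier in electronic energy at B3LYP-D3(BJ)/def2-SVP in the gas phase is 6.5 kcal/mol higher than counted from the separated molecules. The depth of the complex is no sharp number here: in a double-zeta basis close partners borrow each other's basis functions, and that lowers both the complex and the transition state by a few kcal/mol against the separated molecules.

Where does the step lead? The step shows a reaction energy of -77.7 kcal/mol at ωB97M-V/def2-TZVP//B3LYP-D3(BJ)/def2-SVP in the gas phase, in electronic energy, between the separate, relaxed molecules of the two sides. The blind forecast of -54.0 kcal/mol for the reaction energy in electronic energy between the separate, relaxed molecules of the two sides at ωB97M-V/def2-TZVP//B3LYP-D3(BJ)/def2-SVP in the gas phase proved 23.7 kcal/mol too high. The path has a reaction energy of -73.9 kcal/mol at ωB97M-V/def2-TZVP//B3LYP-D3(BJ)/def2-SVP in the gas phase, in electronic energy, between the minima at the two ends of the path. It also carries a reaction energy of -66.6 kcal/mol at B3LYP-D3(BJ)/def2-SVP in the gas phase, in electronic energy, between the minima at the two ends of the path.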